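In the reactant `COc1ccccc1[C:8](=[S:5])[O:9][c:7]1ccccc1`, C8 carries three groups: S5 by a double bond, O9 by a single bond, and a benzene ring with a methoxy group on the ring carbon next to the one joined to C8. O9 is joined on its other side to C7, a carbon of a phenyl ring with no further substituent, and S5 is a terminal atom, bonded to C8 alone. The product is `COc1ccccc1[C:8]([S:5][c:7]1ccccc1)=[O:9]`. The step drawn here, read from left to right, is a 1,3 shift of an aryl group from oxygen to sulfur in O-aryl thiono compounds. The reactant is the phenyl thiono ester of ortho-methoxybenzoic acid, and the product is the isomeric phenyl thiol ester; both are neutral, with no formal charge on any atom. The group that shifts is the phenyl ring, attached through C7, whose two ring neighbours each carry a hydrogen atom. The chain of three atoms that receives it has O9 and S5 as its ends, with C8 between them. At C7, the C7-O9 bond breaks and the C7-S5 bond forms. Within the chain, C8-O9 rises to a double bond and C8-S5 drops to a single bond. New in the product are a sulfur atom linking C8 to the phenyl ring and a terminal O9, bonded to C8 alone. B3LYP-D3(BJ)/def2-SVP for energies, geometries and harmonic frequencies alike, an ideal gas at 298.15 K and 1 atm; in this class one molecule passes through the saddle point, and barriers count from the reactant at its lowest located minimum. The Gibbs free energy of activation is the electronic barrier plus the changes in zero-point energy and thermal enthalpy, plus the entropy term, which is minus the temperature times the change in entropy. A correction of -0.6 kcal/mol leads from this step's barrier of 38.9 kcal/mol in electronic energy to 38.3 kcal/mol in free energy. 253 steps counted for the class: a median correction of -1.1 kcal/mol, four in five between -1.8 kcal/mol and -0.4 kcal/mol; this step's correction lies inside that range. Take 1.1 kcal/mol off a further step's electronic barrier to estimate its barrier in free energy; of the class's counted steps at least four in five lay within the margin, 0.7 kcal/mol. Checked on this step itself: 37.8 kcal/mol from the rule, 38.3 kcal/mol from the calculation, a distance of 0.5 kcal/mol, inside the margin.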